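At what distance do the two ends of this chain stand when the step reaches its saddle point?

Here is the step: `C[C:6](/[CH:5]=[C:3](/c1ccccc1)[CH:9]=[CH2:2])=[C:1]=O>>C[C:6]1=[CH:5][C:3](c2ccccc2)=[CH:9][CH2:2][C:1]1=O`. As drawn, from left to right, this step is a six-electron ring closure of a dienylketene to a cyclohexa-2,4-dienone.

Start with the atoms that must join. C1 is the ketene carbon, double-bonded to the oxygen and to C6. C2 is the methylene end of the chain. The new bond is C1-C2, and the product holds a six-membered ring.

Which groups sit on or next to the reacting atoms? A methyl group stands on C6, directly beside C1. C9, beside C2, carries a hydrogen. The phenyl group stands on C3, in the middle of the chain, between C5 and C9.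

What else has to change in the drawing? C6-C5 rises to a double bond, and C3-C9 rises to a double bond. C1-C6, C5-C3 and C9-C2 each drop to a single bond.

Do these changes run as one sweep along the path, or in separate stages? Along the path the bonds change in one stage.

How far has the new bond come at the saddle point? Bond orders are Wiberg bond orders in the IAO basis and charges are IAO charges, at B3LYP-D3(BJ)/def2-SVP. The optimised structure has C1-C2 measuring 2.23 Å at the transition state and a bond order of 0.26 for C1-C2. The closed ring has C1-C2 measuring 1.52 Å at the product end of the path. C1-C2 has made 25% of its change in bond order at the transition state.

And the chain between the two ends? Among the bonds drawn single in the reactant, the saddle point shows a bond order of 1.27 for C6-C5 and a bond order of 1.20 for C3-C9. Among those drawn double, it shows a bond order of 1.43 for C1-C6, a bond order of 1.51 for C5-C3 and a bond order of 1.64 for C9-C2.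

Where does that place the saddle point between reactant and product? The saddle point is early.

Does charge shift between the two ends on the way there? The reactant structure has 0.43 e on C1 at the reactant end of the path and -0.28 e on C2. The saddle point has 0.39 e on C1 at the transition state and -0.32 e on C2.

How high is the climb to this point? Unless something else is named, an energy here is an electronic energy with zero-point energy at B3LYP-D3(BJ)/def2-TZVP on geometries from B3LYP-D3(BJ)/def2-SVP in the gas phase, and a barrier is counted from the minimum at the reactant end of the path. The calculation gives a 6.8 kcal/mol barrier in electronic energy with zero-point energy above the minimum at the reactant end of the path at B3LYP-D3(BJ)/def2-TZVP//B3LYP-D3(BJ)/def2-SVP in the gas phase.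

Where does the step end, once the ring has closed? The closure comes out with a -28.9 kcal/mol reaction energy in electronic energy with zero-point energy between the minima at the two ends of the path at B3LYP-D3(BJ)/def2-TZVP//B3LYP-D3(BJ)/def2-SVP in the gas phase.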